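`C/C=[C:3](/[NH2+:7]OC)[O-:4].[OH2:2]`

H7-O2 and O4-H2 have to be made, and H7-N7 and O2-H2 have to be broken, in the reaction `C/C=[C:3](/[NH2+:7]OC)[O-:4].[OH2:2]>>C/C=[C:3](/[NH:7]OC)[OH:4].[OH2:2]`. On the left stands a molecule with a formal positive charge on N7 and a formal negative charge on O4. N7 carries H7, a second hydrogen and a methoxy group, and O4 sits on C3, which is also bonded to N7 and doubly bonded to a carbon that bears a methyl group. The other molecule on the left is water, with O2 as its oxygen and H2 as one of its hydrogens.

On the right, O4 carries the former H2, N7 carries its second hydrogen and the methoxy group, and both formal charges are gone. O2 carries the former H7, so a water molecule stands on the right as well. C3 stays bonded to N7 and O4 in the drawing, and the carbon-carbon double bond is drawn alike on both sides. Two hydrogens move, then, and O2 gives up one and receives the other.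

As drawn, from left to right, this step is a proton transfer step of an addition of a nitrogen nucleophile to a heterocumulene (the proton moves in the zwitterion over one relay molecule).

Following the two hydrogens along the path takes energies and bond orders. Energies are given in electronic energy at B3LYP-D3(BJ)/ma-def2-SVP (with p functions on hydrogen) in a conductor-like polarizable continuum model of water and a barrier is counted from the complex of the two partners, unless something else is named; the geometries were optimised in that medium too. Further, by bond order is meant the Wiberg bond order in the IAO basis, by charge the IAO charge. The bonds to read along the path are H7-O2, O4-H2, H7-N7 and O2-H2. The point at 3% of the stretch of the path in which the bonds change has an electronic energy at B3LYP-D3(BJ)/ma-def2-SVP (with p functions on hydrogen) in a conductor-like polarizable continuum model of water of 0.9 kcal/mol above the complex of the two partners, with 1.69 Å for H7-O2 (bond order 0.13), 1.58 Å for O4-H2 (0.18), 1.06 Å for H7-N7 (0.75), 1.01 Å for O2-H2 (0.70).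

Where does the transition state lie? The transition state comes at 37% of the stretch of the path in which the bonds change.

And how does it stand when judged by the bonds themselves? Judged by how far the bond changes have come at the transition state, 43% on average (under 40% early, over 60% late), the transition state is central; the per cent of the stretch says where it lies on the way, which is another measure. The atoms to look at there are H2 and H7 once more. The point at 37% of the stretch of the path in which the bonds change has an electronic energy at B3LYP-D3(BJ)/ma-def2-SVP (with p functions on hydrogen) in a conductor-like polarizable continuum model of water of 7.4 kcal/mol above the complex of the two partners, with 1.41 Å for H7-O2 (bond order 0.30), 1.15 Å for O4-H2 (0.50), 1.16 Å for H7-N7 (0.59), 1.29 Å for O2-H2 (0.39). From the point at 37% of that stretch the energy has 16.9 kcal/mol yet to fall to the minimum at the product end of the path. The step has a -9.5 kcal/mol reaction energy at B3LYP-D3(BJ)/ma-def2-SVP (with p functions on hydrogen) in a conductor-like polarizable continuum model of water, in electronic energy, between the minima at the two ends of the path.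

How high is the barrier to the passage of H2 and H7? The calculation gives a barrier of 7.4 kcal/mol at B3LYP-D3(BJ)/ma-def2-SVP (with p functions on hydrogen) in a conductor-like polarizable continuum model of water, in electronic energy, above the complex of the two partners. Right beside it stands a barrier of 8.5 kcal/mol at ωB97M-V/def2-TZVP//B3LYP-D3(BJ)/ma-def2-SVP (with p functions on hydrogen) in a conductor-like polarizable continuum model of water, in electronic energy, above the complex of the two partners.

Which of the new bonds has come further at the transition state, H7-O2 or O4-H2? At the transition state, H7-O2 is less advanced than O4-H2.

And how do the two bonds at H7 compare there? H7-O2 and H7-N7 are about equally far along at the transition state.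

Where along the stretch do H7-N7 and H7-O2 each reach the midpoint of their change? H7-N7 has made half of its change by 46% of the stretch of the path in which the bonds change, and H7-O2 has made half of its change by 45% of that stretch.

And the two bonds at H2, O2-H2 and O4-H2? O2-H2 has made half of its change by 36% of that stretch, and O4-H2 has made half of its change by 35% of that stretch.

Do the bonds at each hydrogen change together or one after the other? Along the path H7-O2 and H7-N7 change together, and along the path O4-H2 and O2-H2 change together. Along the path the bonds change in one stage.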